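The question is which bonds change between the labelled atoms of this step, and what each reacting atom bears at its end.

On the left stands `O=[N+]([O-])c1cc[c:7]([O:9]/[CH:2]=[N:6]/c2ccccc2)cc1`, and on the right `O=[N+]([O-])c1cc[c:7]([N:6](c2ccccc2)[CH:2]=[O:9])cc1`. In the left structure the reacting atoms form a chain: C7, O9, C2, N6. C7 is a carbon of a benzene ring, and a nitro group stands para to it on that ring. O9 is the oxygen that links this ring to C2. C2 bears one hydrogen and is double-bonded to N6. N6 bears an unsubstituted phenyl ring. The nitro group carries its formal charges on both sides, and each structure is neutral overall.

As drawn, from left to right, this step is a Chapman rearrangement.

The two structures are isomers: one molecule stands on each side, and no atom enters or leaves. Four bonds change, all among the four atoms of the chain. C7-O9 breaks and C7-N6 forms, which puts nitrogen in place of oxygen on the same ring carbon. O9-C2 rises to a double bond, and C2-N6 drops to a single bond. In the product, C2 and O9 make up a formyl group, with C2 still bearing its hydrogen. N6 now bears three carbons: C2, C7 and the phenyl ring. The product is thus a formamide with two different aryl groups on its nitrogen. No ring is opened and no new ring stands in the product, and the two benzene rings and the nitro group are the same on both sides.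

In this class one molecule passes through the saddle point; level, geometries and harmonic frequencies: B3LYP-D3(BJ)/def2-SVP; an ideal gas, 298.15 K, 1 atm; barriers count from the reactant at its lowest located minimum. Added here are the changes in zero-point energy and thermal enthalpy and the entropy term, which is minus the temperature times the change in entropy. The barrier goes from 40.7 kcal/mol in electronic energy to 39.2 kcal/mol in free energy: by -1.5 kcal/mol. 127 reactions of the class are counted: their median correction is -1.0 kcal/mol, and four of five run from -1.7 kcal/mol to -0.5 kcal/mol; here it lies inside that range. For a further reaction of the class: its electronic barrier less 1.0 kcal/mol, margin 0.7 kcal/mol: enough in at least four of five counted reactions. For this reaction the median correction gives 39.7 kcal/mol, the computed barrier 39.2 kcal/mol: a gap of 0.5 kcal/mol, inside the margin.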